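`Cc1ccc([N+:1](=[CH2:2])[CH-:5]/[CH:7]=[CH:3]\[CH3:9])cc1`

Groups at the reacting atoms, straight off the drawing: C2 is a methylene carbon doubly bonded to N1, N1 also carries a para-tolyl ring, and C9 is a methyl carbon attached to C3.

The step as drawn: `Cc1ccc([N+:1](=[CH2:2])[CH-:5]/[CH:7]=[CH:3]\[CH3:9])cc1>>Cc1ccc([N:1]([CH3:2])/[CH:5]=[CH:7]\[CH:3]=[CH2:9])cc1`

As drawn, from left to right, this step is a [1,6] shift of hydrogen from a methyl group, cis to the dipole on the far carbon of the vinyl group, to the methylene end of a vinyl azomethine ylide, giving an N-methyl-1-aminodiene.

Study notes on the reactant: it has no net charge, with a formal plus on N1 and a formal minus on C5. C5 has one hydrogen and is bonded to N1 and C7. C7 is doubly bonded to C3, and each of these two carbons has one hydrogen. Of the three hydrogens on C9, H9 is the one that moves: it passes from C9 to C2. On the product side, H9-C2 is the new bond and H9-C9 is gone. N1-C2 drops to a single bond, and C2 is now a methyl carbon with three hydrogens. C3-C7 drops to a single bond. C7-C5 rises to a double bond. C9-C3 rises to a double bond, and C9 is now a terminal methylene carbon with two hydrogens. The product has no formal charges: N1 has three single bonds, to the para-tolyl ring, to C2 and to C5, and the diene chain runs from C5 through C7 and C3 to C9.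

The energies are electronic, in the gas phase; a reaction energy is the difference between the reactant and the product, each at its lowest located minimum; both levels are run on one set of geometries, from B3LYP-D3(BJ)/def2-SVP.

This step's reaction energy reads -24.5 kcal/mol at B3LYP-D3(BJ)/def2-SVP and -28.4 kcal/mol at ωB97M-V/def2-TZVP, a shift of -3.9 kcal/mol.

Among the 127 steps counted for this class, shifts run from -5.7 kcal/mol to -3.3 kcal/mol in eight cases of ten, with a median of -4.5 kcal/mol; this step is among those counted and lies inside that span.

For a further step in this class, take 4.5 kcal/mol off the value at B3LYP-D3(BJ)/def2-SVP, and the result estimates that step's reaction energy at ωB97M-V/def2-TZVP, give or take 1.2 kcal/mol, as far as that span reaches from the median; it is the shift's spread that the margin measures: how near either level comes to the true value is another matter.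

For this step the rule yields -24.5 kcal/mol less 4.5 kcal/mol, that is -29.0 kcal/mol, where ωB97M-V/def2-TZVP gives -28.4 kcal/mol; the two values lie 0.6 kcal/mol apart, inside the margin; if the 4.5 kcal/mol is left out, the gap comes to 3.9 kcal/mol.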